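Start with what the forecaster had in front of it: the two structures, the bonds that change, the level, the medium and the question. What it did not have is any number from the calculation, whether an energy, a length or a charge. So look at the same drawing with the same eyes. The reaction as drawn is `Clc1cccc([N:5]=[N+:3]=[N-:2])c1.COC[C:1]#[CH:7]>>COC[c:1]1[n:2][n:3][n:5](-c2cccc(Cl)c2)[cH:7]1`.

As drawn, from left to right, this step is a 1,3-dipolar cycloaddition of an azide to an alkyne.

Partner A is `[N-:2]=[N+:3]=[N:5]c1cccc(Cl)c1`, which bears N2, N3 and N5, and partner B is `[CH:7]#[C:1]COC`, which bears C1 and C7.

What can you read off the drawing? On partner A, N5 carries the chlorine-bearing benzene ring, N3 stands in the middle of the nitrogen chain and N2 stands at its free end. On partner B, C1 bears the methoxymethyl group and C7 is the terminal carbon with its hydrogen. Two bonds form, N5-C7 and N2-C1. The product holds a five-membered ring of three nitrogens and two carbons.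

How high should the climb be, then? The forecaster reasoned that the addition would be sluggish. It reasoned that the alkyne would have to distort substantially. It expected the azide to bend considerably before the orbitals could overlap usefully. The forecaster inferred a figure for the barrier from that cost.

And what about the two forming bonds? The forecaster thought that C7 would be the more open carbon and would bear the larger orbital coefficient of the alkyne. It concluded that N5-C7 should be a little shorter than N2-C1 at the transition state.

Where along the path should that transition state lie? The forecaster reasoned that the energy released in forming the ring would pull it toward the reactant side. It argued that the required distortion would keep it roughly midway. It concluded that the transition state would be central.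

Now open the calculation. The path runs in one stage, and the saddle point on it has a single imaginary frequency of 371i cm-1.

How long are the forming bonds there? The optimised structure has N5-C7 at 2.21 Å at the transition state. The forecast of 2.15 Å for N5-C7 is 0.06 Å shorter than the calculated value and counts as a hit. For the other forming bond, the calculation has N2-C1 at 2.14 Å, and the forecast of 2.25 Å for N2-C1 is 0.11 Å longer than the calculated value and counts as a hit. Set the two side by side and you read that N5-C7 at the transition state, 2.21 Å, is longer than N2-C1, 2.14 Å. So the blind forecast that N5-C7 would be the shorter bond does not hold. For comparison, the path ends with N5-C7 at 1.36 Å at the product end of the path and N2-C1 at 1.37 Å.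

Lengths are one measure, and bond orders are another. By bond order is meant the Wiberg bond order in the IAO basis, by charge the IAO charge, at B3LYP-D3(BJ)/def2-SVP. The saddle point carries a bond order of 0.27 for N5-C7 at the transition state and a bond order of 0.30 for N2-C1. The same view takes in a bond order of 2.11 for N3-N2 and a bond order of 2.53 for C7-C1.

How far have the new bonds come? N5-C7 stands at 21% of its change in bond order, and N2-C1 stands at 23% of its change in bond order. N2-C1 and N5-C7 are about equally far along at the transition state. On average the two forming bonds stand at 22% of their change in bond order at the transition state. As for the look of the saddle point along the path, the blind forecast that the transition state would be central does not hold: the transition state is early.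

What moves in the imaginary mode? N5-C7 makes up 33% of the stretching of the two forming bonds in the imaginary mode, and N2-C1 makes up 67% of the stretching of the two forming bonds in the imaginary mode.

Has charge moved between the partners? Partner A has taken up 0.04 e of charge at the transition state, and partner B has given up 0.04 e of charge at the transition state. On the aryl-bearing nitrogen you meet N5 with a charge of -0.25 e at the reactant end of the path and then N5 with a charge of -0.17 e at the transition state. On the terminal carbon of the alkyne you meet C7 with a charge of -0.22 e at the reactant end of the path and then C7 with a charge of -0.19 e at the transition state.

That leaves the energy, and you need the convention for it. The level is ωB97M-V/def2-TZVP//B3LYP-D3(BJ)/def2-SVP in the gas phase, the energies are given in electronic energy and a barrier is counted from the separated molecules, unless something else is named. The whole step comes to a reaction energy of -72.7 kcal/mol at ωB97M-V/def2-TZVP//B3LYP-D3(BJ)/def2-SVP in the gas phase, in electronic energy, between the separate, relaxed molecules of the two sides.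

Which partner pays for the distortion? The electronic distortion energy of partner B at B3LYP-D3(BJ)/def2-SVP in the gas phase, 6.8 kcal/mol, is smaller than that of partner A, 18.8 kcal/mol. Now bring in the attraction between the partners: the 18.8 kcal/mol of electronic energy to distort partner A, the 6.8 kcal/mol of electronic energy to distort partner B and the electronic interaction energy of -12.8 kcal/mol between them add up to the barrier of 12.8 kcal/mol in electronic energy above the separated molecules at B3LYP-D3(BJ)/def2-SVP in the gas phase.

How high is the climb, then? The calculation arrives at a barrier of 18.7 kcal/mol at ωB97M-V/def2-TZVP//B3LYP-D3(BJ)/def2-SVP in the gas phase, in electronic energy, above the separated molecules. The blind forecast of 25.0 kcal/mol for the barrier in electronic energy above the separated molecules at ωB97M-V/def2-TZVP//B3LYP-D3(BJ)/def2-SVP in the gas phase lies 6.3 kcal/mol over the calculated value.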